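Which bonds have to be made and broken, atom by atom, in this step: `Cc1cc(C2CC2)c[n:7]c1.C[C:1](=[O:2])[O:9][OH:3]>>Cc1cc(C2CC2)c[n+:7]([O-:3])c1.C[C:1]([OH:2])=[O:9]`?

The step drawn here, read from left to right, is an oxidation of a pyridine at nitrogen to its N-oxide by a peracid.

Two bonds are new on the product side: N7-O3 and H3-O2. Two are gone: O3-H3 and O3-O9. O3 passes from O9 to N7, and H3 passes from O3 to O2.

What happens at the carbon of the peracid? C1-O2 is drawn double among the reactants and drops to a single bond. O9-C1 is drawn single among the reactants and rises to a double bond.

Which molecule takes up the oxygen? It is a pyridine, a six-membered ring of five carbons and one nitrogen. One ring carbon carries a methyl group, and another carries a cyclopropyl group, a three-membered carbon ring. These two carbons have a single ring carbon between them, and that carbon bears a hydrogen. N7 is bonded to two ring carbons, each bearing a hydrogen, and carries no substituent among the reactants.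

Which molecule gives the oxygen? It is peracetic acid. C1 carries a methyl group, and a chain runs from C1 through O9 to O3, which ends in H3.

What stands on the product side? In the N-oxide, N7 is bonded to its two ring carbons and to O3. N7 bears a formal positive charge, and O3 a formal negative charge. The other product is acetic acid: C1 carries the methyl group, O9 is now the doubly bonded oxygen, and O2 bears the former H3.

Electronic energies in the gas phase are used throughout; by reaction energy is meant the difference between the separate, relaxed molecules of the two sides; one set of geometries, optimised at B3LYP-D3(BJ)/def2-SVP, serves both levels.

The reaction energy of this step is -26.2 kcal/mol at B3LYP-D3(BJ)/def2-SVP, -22.5 kcal/mol at ωB97M-V/def2-TZVP: a shift of +3.7 kcal/mol.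

In this class, with 58 steps counted, the shift has a median of +4.1 kcal/mol, eight of ten from +3.8 kcal/mol to +5.0 kcal/mol; not among those counted, this step lies under that span.

On a further step of the class, the class's rule gives that step's reaction energy at ωB97M-V/def2-TZVP as the one at B3LYP-D3(BJ)/def2-SVP plus 4.1 kcal/mol, allowing 0.9 kcal/mol (how far that span reaches from its median); the margin is on the shift between the two levels alone, not on how accurate either level is.

For this step the rule yields -26.2 kcal/mol plus 4.1 kcal/mol, that is -22.1 kcal/mol, against -22.5 kcal/mol at ωB97M-V/def2-TZVP, a gap of 0.4 kcal/mol, inside the margin; the rule aside, 3.7 kcal/mol separates the value at B3LYP-D3(BJ)/def2-SVP from the value at ωB97M-V/def2-TZVP; since the margin is the span's longer side, a step beyond the end nearer the median can still lie inside it.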